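`C=[C:2]([C:4](N)=O)/[C:9](N)=[CH:6]\C`

I start with the ring in which the bonds change. At the saddle point the reacting atoms C2, C4, C6 and C9 form a ring of four atoms. Let me read that off the structures.

The reactant is `C=[C:2]([C:4](N)=O)/[C:9](N)=[CH:6]\C`. C2 carries a terminal methylene group, the amide carbon C4, and C9. C9 carries an amino group and is double-bonded to C6. C6 carries a methyl group and a hydrogen.

The product is `C=[C:2]=[C:9](N)[C@@H:6](C)[C:4](N)=O`. Now the amide carbon C4 sits on C6. So the amide group has moved along the chain C2, C9, C6, from one end to the other. I commit to the bookkeeping. C4-C2 breaks. C4-C6 forms. C9-C6 drops to a single bond. C9-C2 rises to a double bond. C2 then holds two double bonds, one to the methylene end and one to C9. That is the whole step: one bond made, one bond broken, one double bond relocated.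

Next I need energies, and a convention for them. In what I write from here on, energies are given in electronic energy at B3LYP-D3(BJ)/def2-SVP in the gas phase, unless something else is named, and a barrier is counted from the minimum at the reactant end of the path. The saddle point and the minima on both sides were optimised at that level. The other levels are single points on those geometries.

What is open? How high is the barrier of this amide shift? What does the dispersion term do to it? What does each of the other levels do to it?

I take the shifts before the barriers themselves. The dispersion term comes up as the opening item: at B3LYP-D3(BJ)/def2-SVP, in electronic energy, the D3(BJ) dispersion term moves the barrier, counted from the minimum at the reactant end of the path, by 0.7 kcal/mol, which counts as about the same.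

Then the next level in line. For this saddle point, in electronic energy in the gas phase, the change from B3LYP-D3(BJ)/def2-SVP to M06-2X/def2-TZVP//B3LYP-D3(BJ)/def2-SVP raises the barrier, counted from the minimum at the reactant end of the path, by 1.2 kcal/mol.

Then the remaining level. Here, in electronic energy in the gas phase, the change from B3LYP-D3(BJ)/def2-SVP to ωB97M-V/def2-TZVP//B3LYP-D3(BJ)/def2-SVP moves the barrier, counted from the minimum at the reactant end of the path, by 0.9 kcal/mol, which counts as about the same.

Now the barriers, in the same order of levels. For the move of C4 across the four-atom ring, on the geometries optimised at B3LYP-D3(BJ)/def2-SVP, the saddle point's and those of the minima on both sides, the barrier in electronic energy above the minimum at the reactant end of the path in the gas phase comes to 70.9 kcal/mol at B3LYP-D3(BJ)/def2-SVP, 70.3 kcal/mol at B3LYP/def2-SVP, 72.1 kcal/mol at M06-2X/def2-TZVP and 70.0 kcal/mol at ωB97M-V/def2-TZVP.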